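Exam question: for the step `FC(F)(c1cc2c(n(c(n2)[C@H]([C@H](CC)C)[NH2+:2][C@@:9]([O-:11])(Oc2ccccc2)OC(C)(C)C)Cc2cc(ccc2)C)cc1)F.[nH:8]1cccc[c:6]1=[O:10]>>[OH:11][C@:9](Oc1ccccc1)(OC(C)(C)C)[NH:2][C@@H]([C@H](CC)C)c1nc2c(n1Cc1cc(C)ccc1)ccc(c2)C(F)(F)F.c1c[n:8][c:6](cc1)[OH:10]`, which bonds change, what do they look like at the saddle point, and how high does the barrier lie?

Two bonds form, O11-H8 and H2-O10, and two break, N2-H2 and N8-H8. The change drawn is a proton relay through 2-pyridone that turns a zwitterionic tetrahedral adduct into the neutral form. In the drawing the substrate carries a positive formal charge on N2 and a negative one on O11. Both atoms are bonded to C9, which also bears a phenoxy group and a tert-butoxy group. The pyridone holds H8 on the ring atom N8, and the neighbouring ring carbon C6 carries O10 as a carbonyl oxygen. In the products the former H8 sits on O11 and the former H2 sits on O10, and both formal charges are gone. O10-C6 falls to a single bond. The pyridone thus gives up one hydrogen at N8 and takes up another at O10.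

Which hydrogen stands nearer its new oxygen at the saddle point, and how far have the two nitrogen-hydrogen bonds stretched? The reactant side has N2-H2 measuring 1.05 Å at the start of the path and N8-H8 measuring 1.05 Å in the path's first minimum. The product side has O11-H8 at 1.00 Å in the path's last minimum and H2-O10 measuring 1.00 Å at the product end of the path. At the saddle point, for the two bonds that break, N2-H2 in the transition state, 1.13 Å, is shorter than N8-H8, 1.36 Å. Of the two that form, H2-O10 at the saddle, 1.43 Å, is longer than O11-H8, 1.14 Å.

What do the bond orders say of each of these bonds? On that question, GFN2-xTB supplied the Wiberg bond orders. The two new bonds to hydrogen show a bond order of 0.52 for O11-H8 at the saddle and a bond order of 0.23 for H2-O10. The two nitrogen-hydrogen bonds show a bond order of 0.64 for N2-H2 and a bond order of 0.35 for N8-H8. C9-O11 is drawn as a single bond on both sides. Beside the bonds to hydrogen stand a bond order of 1.37 for O10-C6 and a bond order of 1.13 for C9-O11.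

How high is the barrier, and where do the products lie? Now the energy: gas-phase electronic energy is meant, counted from the starting minimum, unless said otherwise; in that minimum the molecules lie together as one complex. Behind both geometries and energies stands a neural network potential, OrbMol v2. The calculation gives the step a 5.7 kcal/mol barrier. For the drawn direction, the computed balance is a reaction energy of -2.0 kcal/mol from the first minimum to the last, where the products stay together as one complex. The barrier comes from one initial conformer. The potential imitates ωB97M-V/def2-TZVPD. One shift fitted to DFT on like steps lowered the energy of the saddle point by three tenths of a kcal/mol.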